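`[Cl:3][C:6][Cl:5].C1COC(C[C:2]#[CH:9])O1>>C1COC(C[C:2]2=[CH:9][C:6]2([Cl:3])[Cl:5])O1`

`[Cl:3][C:6][Cl:5].FC(F)C[C:2]#[CH:9]>>FC(F)C[C:2]1=[CH:9][C:6]1([Cl:3])[Cl:5]`

The two reactions shown share their class: either one, taken from left to right as drawn, is an addition of a singlet carbene to an alkyne (a cyclopropene forms).

The single change between the two alkynes is the group on the methylene carbon: a 1,3-dioxolan-2-yl group in the 1,3-dioxolan-2-yl member, a difluoromethyl group in the difluoromethyl member. The 1,3-dioxolan-2-yl group is a five-membered ring of three carbons and two oxygens, bonded to the methylene through the carbon that stands between the two oxygens. The difluoromethyl group is one carbon bearing two fluorines and a hydrogen. On the left-hand side of each reaction stand two molecules: the carbene, which is C6 with Cl3 and Cl5 on it, and the alkyne, whose triple bond joins C2 to the end carbon C9. On the right-hand side stands one molecule, with a ring of three atoms. Two bonds form in both members, C6-C9 and C6-C2, and they close that ring. C9-C2 is a triple bond on the left-hand side and a double bond on the right-hand side. As drawn, no bond is gone. The methylene carbon is bonded to C2, so it sits next to an atom whose bonds change. The changed group sits further off, on that methylene carbon, on both sides of each reaction.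

A difference of 1.0 kcal/mol or less is too close to call; above that, the lower reaction energy is the more negative or less positive one; the same structures, those optimised in the gas phase, are used in both media; the reaction energies compared are electronic ones, from the single level B3LYP-D3(BJ)/def2-SVP; both reaction energies are defined alike: the difference between the separate, relaxed molecules of the two sides, with the left-hand side subtracted.

For the reaction energy in the gas phase the calculation returns -75.2 kcal/mol for the 1,3-dioxolan-2-yl member and -71.7 kcal/mol for the difluoromethyl member; the difference comes to 3.5 kcal/mol, and the lower value belongs to the 1,3-dioxolan-2-yl member.

In a conductor-like polarizable continuum model of toluene the reaction energy of the 1,3-dioxolan-2-yl member is -74.6 kcal/mol and that of the difluoromethyl member -71.3 kcal/mol; the difference comes to 3.3 kcal/mol, and the lower value belongs to the 1,3-dioxolan-2-yl member.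

Run the difluoromethyl member's reaction forwards and the 1,3-dioxolan-2-yl member's backwards, on paper: the energy of that exchange is the difluoromethyl member's reaction energy less the 1,3-dioxolan-2-yl member's.

The step from the gas phase to the conductor-like model of toluene changes the reaction energy of the 1,3-dioxolan-2-yl member by +0.6 kcal/mol and that of the difluoromethyl member by +0.4 kcal/mol; the difference was +3.5 kcal/mol and becomes +3.3 kcal/mol: a change of 0.2 kcal/mol.

The count for this class covers 177 pairs built from 135 reactions: a pair's difference changes by a median of 0.2 kcal/mol, against 0.3 kcal/mol for a reaction energy alone, both as sizes; in eight pairs out of ten the change is 0.4 kcal/mol or less; for the 79 pairs that can be ranked in the gas phase, the ranking in the conductor-like model of toluene is the same in 72, reversed in none and too close to call in 7; that count includes this pair.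

On a further pair from this class, the difference in the conductor-like model of toluene can be put equal to the one in the gas phase, a rule that is off by 0.4 kcal/mol or less eight times out of ten; the ranking is kept in 72 of 79 ranked pairs; single reaction energies are shifted more, but less than twice as much: 0.3 kcal/mol against 0.2 kcal/mol in the median; the accuracy of the continuum model is not what these counts test.

For this pair the rule is off by 0.2 kcal/mol, a miss within the 0.4 kcal/mol that covers eight pairs in ten; the ranking is the same both times: the 1,3-dioxolan-2-yl member lies lower in the gas phase and in the conductor-like model of toluene.

How often such an estimate holds was counted on some computed cases of the class; for further cases it may hold less often.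

The gas-phase reaction energies are better taken from ωB97M-V/def2-TZVP, which on the same geometries gives -68.5 kcal/mol for the 1,3-dioxolan-2-yl member and -66.3 kcal/mol for the difluoromethyl member.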